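The reaction as drawn is `CC(=O)O[C:8](=[CH2:5])[CH2:1][O:2][C:4](C)=[S:9]>>CC(=O)O[C:8]([CH2:5][S:9][C:4](C)=[O:2])=[CH2:1]`. On C8, the middle carbon of the allyl part, sits an acetoxy group, joined through its ester oxygen, and C8 carries no hydrogen. Its two carbon neighbours are methylene carbons. C5 is the end of the carbon-carbon double bond and bears only its two hydrogens. C1 is joined to C8 by a single bond and holds O2. O2 leads on to C4, which carries a methyl group and a double bond to the sulfur atom S9. The starting material is a thiono ester of an allylic alcohol, and at the same time an enol acetate. The reacting atoms C1, O2, C4, S9, C5 and C8 form a ring of six atoms at the saddle point. As drawn, S9-C5 forms and O2-C1 breaks in the same step. S9-C4 drops to a single bond and C4-O2 rises to a double bond. C8-C5 drops to a single bond and C1-C8 rises to a double bond. The product is a thiol ester: S9 now links C4, a carbonyl carbon, to C5, and C1 is the methylene end of the double bond.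

A card (the numbers of one class's reactions, counted together) of this reaction's class rests on 34 reactions that we have computed ourselves; each is, as drawn, a [3,3] rearrangement of an O-allylic thiono compound to the S-allylic thiolo compound, drawn as one step; all of them start from an O-allyl thionoacetate with a group on the middle carbon of the allyl part; for each the path counted is the one that passes through a chair-shaped saddle point. All energies here are electronic, at ωB97M-V/def2-TZVP//B3LYP-D3(BJ)/def2-SVP in the gas phase, and a barrier is measured from the minimum at the reactant end of the path. The card's barriers have a median of 33.3 kcal/mol; eight of ten lie between 32.5 kcal/mol and 35.9 kcal/mol. With each member left out in turn, the median of the others misses its barrier by 1.5 kcal/mol on the mean and comes within two kcal/mol for 76% of them. The card's estimate for this reaction, made without it, comes to 33.2 kcal/mol. Computed for this reaction itself, the barrier is 35.8 kcal/mol. This reaction's barrier falls at the upper edge of the span of eight of ten of the card's barriers, within 0.1 kcal/mol of that end. The estimate is 2.6 kcal/mol too low; this miss is larger than the card's mean error, 1.5 kcal/mol. At the saddle point, eight of ten of the card's reactions show S9-C5 at 2.55 Å to 2.63 Å; estimate 2.59 Å, calculation 2.56 Å; eight of ten of the card's reactions show O2-C1 at 1.88 Å to 1.91 Å; estimate 1.89 Å, calculation 1.89 Å.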